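The forecaster thought of a diene and a brominated alkene tied together by a short tether. I write the step down as drawn: `Br[C:3](COC/[CH:8]=[CH:7]/[CH:2]=[CH2:6])=[CH2:5]>>Br[C@:3]12COC[C@@H:8]1[CH:7]=[CH:2][CH2:6][CH2:5]2`. As drawn, from left to right, this step is an intramolecular Diels-Alder reaction.

I read the atoms one by one. The diene runs C8, C7, C2, C6. The alkene is C3 and C5, and C3 carries the bromine. A methylene, an ether oxygen and a second methylene link C8 to C3. Two bonds form: C6-C5 and C8-C3. C2-C7 rises to a double bond. C6-C2, C7-C8 and C5-C3 each drop to a single bond. The product has a six-membered carbon ring fused to a five-membered ring with the oxygen in it. The bromine stays on a ring-fusion carbon. I fix my attention on the saddle point with a trans ring fusion.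

Now the height of the barrier, from the structures alone. The forecaster reasoned that the alkene has no electron-withdrawing group. It thought bromine would be a weak activator at best. The forecaster expected a barrier close to that of an unactivated cycloaddition. The tether should lower it somewhat, and the trans-fused ring should raise it. The forecaster pictured the three-atom chain stretching across the forming six-membered ring, and it thought this would cost energy.

Next, the two new bonds. The forecaster reasoned that the bromine should hinder approach at C3. C8-C3 should therefore be the longer of the two, while C6-C5 should close more tightly. The short tether would partly offset this. The forecaster concluded that the ring would be only partly formed at the saddle point. The transition state should then sit midway along the path.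

I turn to the calculation and take the energies before anything else. Unless something else is named, an energy here is an electronic energy at ωB97M-V/def2-TZVP on geometries from B3LYP-D3(BJ)/def2-SVP in the gas phase and a barrier is counted from the reactant at its lowest located minimum. Keeping the structures of the saddle point and of the minima on both sides as B3LYP-D3(BJ)/def2-SVP gave them, the barrier in electronic energy above the reactant at its lowest located minimum in the gas phase is 22.8 kcal/mol at B3LYP-D3(BJ)/def2-SVP, 22.0 kcal/mol at B3LYP-D3(BJ)/6-31G(d), 24.6 kcal/mol at M06-2X/6-31G(d), 21.9 kcal/mol at PBE0-D3(BJ)/def2-TZVP and 26.8 kcal/mol at ωB97M-V/def2-TZVP. The blind forecast of 27.0 kcal/mol for the barrier in electronic energy above the reactant at its lowest located minimum at ωB97M-V/def2-TZVP//B3LYP-D3(BJ)/def2-SVP in the gas phase was 0.2 kcal/mol too high, which counts as a hit. The energy of the whole step comes to a -36.4 kcal/mol reaction energy at ωB97M-V/def2-TZVP//B3LYP-D3(BJ)/def2-SVP in the gas phase, in electronic energy, between the reactant and the product, each at its lowest located minimum.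

I commit to the shape of the path next. The path has a single stage. The bond away from the tether comes up now. The saddle point has C6-C5 at 2.25 Å at the transition state. The forecast of 2.20 Å for C6-C5 was 0.05 Å too short, which counts as a hit. The bond beside the tether is the other one to settle. Here the saddle point has C8-C3 at 2.24 Å. The forecast of 2.28 Å for C8-C3 was 0.04 Å too long, which counts as a hit. C6-C5 at the transition state, 2.25 Å, and C8-C3, 2.24 Å, are about the same. For scale I set beside them C6-C5 at 1.54 Å at the product end of the path and C8-C3 at 1.53 Å.

Lengths are settled, so I move to the electrons. By bond order is meant the Wiberg bond order in the IAO basis, by charge the IAO charge, at B3LYP-D3(BJ)/def2-SVP. The saddle point carries C6-C5 with a bond order of 0.38 at the transition state and C8-C3 with a bond order of 0.31. In the old diene I read C2-C7 with a bond order of 1.37, C6-C2 with a bond order of 1.52 and C7-C8 with a bond order of 1.49. The old alkene shows C5-C3 with a bond order of 1.51.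

One question remains: where on the path does the saddle point sit? C6-C5 stands at 38% of its change in bond order. C8-C3 stands at 32% of its change in bond order. The two forming bonds have made 35% of their change in bond order on average. The blind forecast that the transition state would be central does not hold: the saddle point is early.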